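Look at this reaction with me: `Cl[C:9]([CH:3]=[CH2:4])=[CH2:7].Brc1ccc(C[CH:2]=[O:8])cc1>>Cl[C:9]1=[CH:3][CH2:4][C@@H:2](Cc2ccc(Br)cc2)[O:8][CH2:7]1`. The first thing the forecaster thought on seeing it was that the chlorinated diene should add across the carbon-oxygen double bond of the aldehyde. As drawn, from left to right, this step is a hetero-Diels-Alder reaction of a diene with a heterodienophile. Partner A is `[CH2:4]=[CH:3][C:9](=[CH2:7])Cl`, which bears C3, C4, C7 and C9, and partner B is `[O:8]=[CH:2]Cc1ccc(Br)cc1`, which bears C2 and O8.

Now read the drawing as you would at the board. C4 and C7 are the two ends of the diene, and C9, which stands next to C7, carries the chlorine. C2 and O8 are the carbonyl pair, and C2 also bears the bromophenylmethyl group. Two bonds form, C4-C2 and C7-O8. C2-O8 drops to a single bond, and so do C4-C3 and C9-C7, while C3-C9 rises to a double bond. The product ring has six members: C9, C3, C4, C2, O8 and C7.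

How hard should this be? The forecaster judged the aldehyde unactivated with only a benzylic alkyl group at C2. It reasoned that neither partner was strongly polarized. The forecaster assumed that the gas phase and the missing catalyst would offer the partners no help. Joining two molecules into one should also cost a large entropy penalty. From these points the forecaster inferred a figure for the free-energy barrier.

And the two new bonds? The forecaster expected them to be clearly unequal. It reasoned that C4-C2 should be the more advanced event, since C2 should be the electrophilic end and C4 the more nucleophilic one, though it was probably mistaken about C4, as the chlorine's π donation tends to make C7 the diene's more nucleophilic end. The forecaster expected C7-O8 to trail, since it would form at a terminus next to the chlorine-bearing carbon. The forecaster judged that both distances should lie between the product values and van der Waals contact. Such a structure would be central.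

Now turn to the calculation. From here on, unless the sentence names something else, read every energy as free energy (harmonic, 1 M) at M06-2X/def2-TZVP on geometries from B3LYP-D3(BJ)/def2-SVP in the gas phase and every barrier as measured from the separated molecules. Let us begin at the two ends of the step, where the calculation finds a -12.5 kcal/mol reaction energy at M06-2X/def2-TZVP//B3LYP-D3(BJ)/def2-SVP in the gas phase, in free energy (harmonic, 1 M), between the separate, relaxed molecules of the two sides. And the climb in between? With the saddle point and the minima on both sides kept as optimised at B3LYP-D3(BJ)/def2-SVP, the barrier in free energy (harmonic, 1 M) above the separated molecules in the gas phase comes to 31.8 kcal/mol at B3LYP-D3(BJ)/def2-SVP, 43.3 kcal/mol at B3LYP/6-31G(d), 31.0 kcal/mol at B3LYP-D3(BJ)/6-31G(d), 35.9 kcal/mol at ωB97X-D/def2-SVP and 39.3 kcal/mol at M06-2X/def2-TZVP. The blind forecast of 30.0 kcal/mol for the barrier in free energy (harmonic, 1 M) above the separated molecules at M06-2X/def2-TZVP//B3LYP-D3(BJ)/def2-SVP in the gas phase turned out 9.3 kcal/mol too low.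

What about a surrounding medium? At B3LYP-D3(BJ)/def2-SVP, in electronic energy, the SMD (solvation model based on density) continuum model of toluene in place of the gas phase raises the barrier, counted from the separated molecules, by 1.3 kcal/mol. For the polar medium the picture reads in the same form: at B3LYP-D3(BJ)/def2-SVP, in electronic energy, the SMD (solvation model based on density) continuum model of acetonitrile in place of the gas phase raises the barrier, counted from the separated molecules, by 1.9 kcal/mol.

Next, ask which frontier orbitals face each other across the narrower gap. The gap from the HOMO of partner A to the LUMO of partner B at B3LYP-D3(BJ)/def2-SVP, 5.8 eV, is larger than the gap from the HOMO of partner B to the LUMO of partner A at B3LYP-D3(BJ)/def2-SVP, 5.4 eV. The first gap joins the HOMO of partner A at -6.7 eV at B3LYP-D3(BJ)/def2-SVP and the LUMO of partner B at -1.0 eV at B3LYP-D3(BJ)/def2-SVP. The second joins the HOMO of partner B at -6.6 eV at B3LYP-D3(BJ)/def2-SVP and the LUMO of partner A at -1.3 eV at B3LYP-D3(BJ)/def2-SVP.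

Now go to the saddle point itself. There the reacting atoms form a ring of six atoms, in an endo arrangement. The optimised structure has C4-C2 measuring 2.03 Å at the transition state. The forecast of 2.06 Å for C4-C2 turned out 0.03 Å too long, which counts as a hit. Turn to the carbon-oxygen contact, and you read C7-O8 measuring 2.04 Å. The forecast of 2.32 Å for C7-O8 turned out 0.28 Å too long. For comparison, take C4-C2 measuring 1.54 Å at the product end of the path and C7-O8 measuring 1.42 Å.

How far has the bonding moved at that point? For this question, by bond order is meant the Wiberg bond order in the IAO basis, by charge the IAO charge, at B3LYP-D3(BJ)/def2-SVP. The new bonds stand at a bond order of 0.48 for C4-C2 at the transition state and a bond order of 0.35 for C7-O8. Among the bonds already present you find a bond order of 1.41 for C4-C3, a bond order of 1.45 for C9-C7 and a bond order of 1.43 for C2-O8, and the diene's inner link has a bond order of 1.38 for C3-C9. C4-C2 has covered 49% of the way to its product bond order, and C7-O8 has covered 36% of the way to its product bond order. The two forming bonds have made 43% of their change in bond order on average. The path runs in one stage.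

So what sort of transition state do you have here? The blind forecast that the transition state would be central holds: the transition state is central.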